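A: The step as drawn is `C[C:4]#[N+:3][N-:2]/[C:7](C)=[C:9](/F)[CH3:1]>>C/[CH:4]=[N:3]/[N:2]=[C:7](/C)[C:9](F)=[CH2:1]`. On the left, C4 carries a methyl group and a triple bond to N3, which bears the formal plus charge. N2, with the formal minus charge, links N3 to C7.

B: And at the other end of the chain?

A: C7 carries a second methyl group and is double-bonded to C9. C9 holds fluorine and the methyl carbon C1, and H1 is bonded to C1.

B: Which bonds must change?

A: The C1-H1 bond breaks and the H1-C4 bond forms. C1-C9 rises to a double bond, C7-N2 rises to a double bond, C9-C7 drops to a single bond, and N3-C4 drops to a double bond.

A: The step drawn here, read from left to right, is a [1,6] shift of hydrogen from a methyl group, cis to the dipole on the far carbon of the vinyl group, to the nitrile carbon of an N-vinyl nitrile imine, giving an azine. This shift is one of two rival steps of this nitrile imine, and this calculation does not show it to beat the other, ring closure to a 4H-pyrazole.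

B: How high is the saddle point, then? And when somebody says "the barrier", what kind of energy is meant, and counted from where?

A: Start with the convention: the level is ωB97M-V/def2-TZVP//B3LYP-D3(BJ)/def2-SVP in the gas phase, the energies are given in electronic energy and a barrier is counted from the reactant at its lowest located minimum, unless something else is named. On that footing the step carries a 25.8 kcal/mol barrier above the reactant at its lowest located minimum, in electronic energy at ωB97M-V/def2-TZVP//B3LYP-D3(BJ)/def2-SVP in the gas phase.

B: Now add the zero-point energy.

A: The calculation then has a 23.0 kcal/mol barrier above the reactant at its lowest located minimum, in electronic energy with zero-point energy at ωB97M-V/def2-TZVP//B3LYP-D3(BJ)/def2-SVP in the gas phase.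

B: And the enthalpy?

A: The enthalpy of activation is the enthalpy of the saddle point minus that of the reactant, with the vibrational and thermal terms included. For this step it appears as a 22.1 kcal/mol barrier above the reactant at its lowest located minimum, in enthalpy at ωB97M-V/def2-TZVP//B3LYP-D3(BJ)/def2-SVP in the gas phase.

B: What about free energy?

A: The harmonic treatment yields a 24.7 kcal/mol barrier above the reactant at its lowest located minimum, in free energy (harmonic, 1 atm) at ωB97M-V/def2-TZVP//B3LYP-D3(BJ)/def2-SVP in the gas phase.

B: What happens when the low modes are treated differently?

A: Going from electronic energy to free energy (low modes after Grimme, 1 atm) at B3LYP-D3(BJ)/def2-SVP in the gas phase lowers the barrier, counted from the reactant at its lowest located minimum, by 1.8 kcal/mol. The barrier in that treatment is a 24.0 kcal/mol barrier above the reactant at its lowest located minimum, in free energy (low modes after Grimme, 1 atm) at ωB97M-V/def2-TZVP//B3LYP-D3(BJ)/def2-SVP in the gas phase.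

B: And the standard state?

A: The harmonic route gives a 24.7 kcal/mol barrier above the reactant at its lowest located minimum, in free energy (harmonic, 1 M) at ωB97M-V/def2-TZVP//B3LYP-D3(BJ)/def2-SVP in the gas phase. The other route gives a 24.0 kcal/mol barrier above the reactant at its lowest located minimum, in free energy (low modes after Grimme, 1 M) at ωB97M-V/def2-TZVP//B3LYP-D3(BJ)/def2-SVP in the gas phase.

B: All of these start from the reactant at its lowest located minimum. Is there another place to start the count?

A: The minimum at the reactant end of the path is a starting point of its own. From there the step has a 22.3 kcal/mol barrier above the minimum at the reactant end of the path, in electronic energy at ωB97M-V/def2-TZVP//B3LYP-D3(BJ)/def2-SVP in the gas phase.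

B: Where does the step lead?

A: The first figure is a reaction energy of -23.6 kcal/mol between the minima at the two ends of the path, in electronic energy at B3LYP-D3(BJ)/def2-SVP in the gas phase. The second is a reaction energy of -29.5 kcal/mol between the minima at the two ends of the path, in electronic energy at ωB97M-V/def2-TZVP//B3LYP-D3(BJ)/def2-SVP in the gas phase.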